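I begin where the forecaster began. It saw the structures, the bonds that change and the question. It saw no number of the calculation. The step as drawn: `C[C:9](C)(/[CH:7]=[CH:2]/C1CCCC1)[O:6][C:4]#[N:3]>>C[C:9](C)=[CH:7][C@@H:2](C1CCCC1)[N:3]=[C:4]=[O:6]`.

As drawn, from left to right, this step is a [3,3]-sigmatropic rearrangement of an allylic cyanate or thiocyanate to an isocyanate or isothiocyanate.

I read the atoms one by one. C9 carries two methyl groups and O6. O6 is bonded to C4, and C4 is triple-bonded to N3. C9 is also bonded to C7, and C7 is double-bonded to C2. C2 carries the cyclopentyl ring, a ring of five carbons. One bond forms: N3-C2. One bond breaks: O6-C9. The drawing rearranges the rest. C7-C2 drops to a single bond. C9-C7 rises to a double bond. C4-O6 rises to a double bond. N3-C4 goes from triple to double. The reacting atoms O6, C4, N3, C2, C7 and C9 make a ring of six atoms at the transition state.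

I follow the forecaster's reasoning now. The forecaster reasoned that the cyanate was a high-energy arrangement next to its isocyanate isomer. It expected a strongly downhill step. The forecaster thought that this pull would lower the barrier. It judged that the tertiary center at C9 would reduce the barrier slightly. The forecaster argued that such a center would favour stretching O6-C9 further than the forming N3-C2. It guessed one figure for the barrier and one length for each of these two bonds. The forecaster concluded that the transition state should be central.

I commit to the geometry first, starting with the bond that forms. The optimised saddle point has N3-C2 measuring 2.57 Å at the transition state. The forecast of 2.15 Å for N3-C2 came out 0.42 Å too short. The new bond then settles, with N3-C2 measuring 1.45 Å at the product end of the path.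

Next comes the bond that breaks. It starts from O6-C9 measuring 1.53 Å at the reactant end of the path, and the saddle point has O6-C9 measuring 2.15 Å at the transition state. The forecast of 2.25 Å for O6-C9 came out 0.10 Å too long, which counts as a hit.

Geometry is done, and I turn to the height of the path. Unless the sentence names something else, read every energy as free energy (harmonic, 1 atm) at PBE0-D3(BJ)/def2-TZVP on geometries from B3LYP-D3(BJ)/def2-SVP in the gas phase and every barrier as measured from the reactant at its lowest located minimum. Out of `CC(C)(/C=C/C1CCCC1)OC#N`, the calculation gives a 10.5 kcal/mol barrier above the reactant at its lowest located minimum, in free energy (harmonic, 1 atm) at PBE0-D3(BJ)/def2-TZVP//B3LYP-D3(BJ)/def2-SVP in the gas phase. The blind forecast of 21.0 kcal/mol for the barrier in free energy (harmonic, 1 atm) above the reactant at its lowest located minimum at PBE0-D3(BJ)/def2-TZVP//B3LYP-D3(BJ)/def2-SVP in the gas phase came out 10.5 kcal/mol too high. The step to `CC(C)=C[C@H](N=C=O)C1CCCC1` carries a reaction energy of -27.7 kcal/mol between the reactant and the product, each at its lowest located minimum, in free energy (harmonic, 1 atm) at PBE0-D3(BJ)/def2-TZVP//B3LYP-D3(BJ)/def2-SVP in the gas phase.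

Now I ask how far each bond has come. Bond orders are Wiberg bond orders in the IAO basis and charges are IAO charges, at B3LYP-D3(BJ)/def2-SVP. I begin with the two drawn changes, and I read a bond order of 0.13 for N3-C2 at the transition state and a bond order of 0.25 for O6-C9. On the cyanate side of the ring I find a bond order of 1.52 for C4-O6 and a bond order of 2.39 for N3-C4. On the carbon side I find a bond order of 1.35 for C9-C7 and a bond order of 1.56 for C7-C2.

I check the charges on the two end atoms of the cyanate unit. For nitrogen I have a charge of -0.34 e on N3 at the reactant end of the path and a charge of -0.45 e on N3 at the transition state. For oxygen I have a charge of -0.32 e on O6 at the reactant end of the path and a charge of -0.43 e on O6 at the transition state.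

Last comes the question of where the saddle point stands. I put the two drawn bonds on one scale. N3-C2 has made 14% of its change in bond order, and O6-C9 has made 68% of its change in bond order. O6-C9 is further along than N3-C2 at the transition state. Seen as a sequence, along the path O6-C9 changes before N3-C2. The path has a single stage. On average the two forming and breaking bonds stand at 41% of their change in bond order at the transition state. The blind forecast that the transition state would be central holds: the saddle point is central.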